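At the reactant end of the path, where no bond has yet started to change, stands the left side of this reaction: `CC1(C)C[C@H:5]2[N:3]=[N:1][C@:8]1(C)[N:9]=[N:6]2>>CC1(C)C[CH:5]=[N:3][N:1]=[C:8]1C.[N:6]#[N:9]`. The step drawn here, read from left to right, is a retro-Diels-Alder loss of dinitrogen from the bicyclic adduct of an azine and an alkene.

The reactant `CC1(C)C[C@H:5]2[N:3]=[N:1][C@:8]1(C)[N:9]=[N:6]2` is a bicyclic compound with two bridgehead carbons, C5 and C8. Three links of two atoms each join these bridgeheads, and any two of the links close a six-membered ring. One link consists of N3 and N1, joined by a double bond, with N3 bonded to C5 and N1 bonded to C8. The second consists of N6 and N9, also joined by a double bond, with N6 bonded to C5 and N9 bonded to C8. The third link is all carbon: a methylene group bonded to C5, then an unlabelled quaternary carbon that bears two methyl groups and is bonded to C8.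

The two bridgeheads are not alike. C5 bears a hydrogen and has the methylene group as its carbon neighbour. C8 bears a methyl group and has the quaternary carbon as its carbon neighbour. The four nitrogens carry no substituents, and each is bonded to one bridgehead and to one other nitrogen.

Two bonds break in this step, C8-N9 and N6-C5, and both tie the N6-N9 link to a bridgehead. Once they are gone, that link departs as `[N:6]#[N:9]`. N9-N6 is drawn as a double bond in the reactant and as a triple bond in the departing molecule.

What remains is `C[C:8]1=[N:1][N:3]=[CH:5]CC1(C)C`, a six-membered ring of C5, N3, N1, C8, the quaternary carbon and the methylene carbon. Within it, C8-N1 rises to a double bond and C5-N3 rises to a double bond, while N3-N1 drops to a single bond. No new bond joins atoms that were apart in the reactant: apart from the two breaking bonds, each change is one of order between atoms already bonded.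

The substituents stay where they were drawn. C8 keeps its methyl group and C5 keeps its hydrogen, and each of these carbons now stands in a carbon-nitrogen double bond. The methylene group and the two methyl groups of the quaternary carbon remain next to them.

At B3LYP-D3(BJ)/def2-SVP in the gas phase: electronic energies, counted from the minimum at the reactant end of the path; a bond's progress is the share made of its change in Wiberg bond order between the path's two ends. 9.8 kcal/mol up to the saddle point, -35.4 kcal/mol from end to end of the path. The saddle point in numbers: C8-N9 1.83 Å (bond order 0.55) and N6-C5 1.80 Å (bond order 0.57). There the two breaking bonds have come 42% of their way on the mean; in its class, 376 steps computed alike, the median is 39% and eight of ten lie between 36% and 42%: this step lies at the upper edge of that span, within a point of its end. These steps split at their median reaction energy, -35.3 kcal/mol: the more downhill half has its saddle points at a median of 38%, the other half at 39%: within a point of each other: in this class the two halves do not part; this step is of the more downhill half. Its class beside two others computed alike, in the order of their median reaction energies; each gives that median and the median of how far the bonds have come at the saddle points: this step's own class, 376 steps: -35.3 kcal/mol, 39%; 72 steps of the kind a 1,3-dipolar cycloaddition of a nitrone to an imine: -11.8 kcal/mol, 44%; 46 steps of the kind a five-centre loss of nitrous acid from a nitroalkane: +17.8 kcal/mol, 61%. Eight of ten or more of the steps of this step's class keep within 3 points of its median; allow for as much on a next step of the class.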